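`N#CC[N:3]=[N+:7]=[N-:6].CC(C)(C)[CH:9]=[CH2:1]>>CC(C)(C)[C@H:9]1[N:3](CC#N)[N:7]=[N:6][CH2:1]1`

`N#CC[N:3]=[N+:7]=[N-:6].COC(OC)[CH:9]=[CH2:1]>>COC(OC)[C@H:9]1[N:3](CC#N)[N:7]=[N:6][CH2:1]1`

The two reactions shown share their class: either one, taken from left to right as drawn, is a 1,3-dipolar cycloaddition of an azide to an alkene.

The single change between the two reactions is the group on C9: a tert-butyl group in the tert-butyl member, a dimethoxymethyl group in the dimethoxymethyl member. The left-hand side of each member holds two separate molecules. One is the azide `N#CC[N:3]=[N+:7]=[N-:6]`, the same in both, a chain N3, N7, N6 with a cyanomethyl group on N3. The other is a terminal alkene, `CC(C)(C)[CH:9]=[CH2:1]` in the tert-butyl member and `COC(OC)[CH:9]=[CH2:1]` in the dimethoxymethyl member, with a double bond between C9 and the methylene carbon C1. The right-hand side holds one molecule, `CC(C)(C)[C@H:9]1[N:3](CC#N)[N:7]=[N:6][CH2:1]1` or `COC(OC)[C@H:9]1[N:3](CC#N)[N:7]=[N:6][CH2:1]1` respectively, and its five-membered ring consists of N3, N7, N6, C1 and C9. Two bonds form in each member, N3-C9 and N6-C1, and they close this ring. C9-C1 drops to a single bond, and N3-N7 drops to a single bond. No connection drawn on the left-hand side is gone. The changed group sits directly on C9, an atom whose bonds change. It is on an alkene carbon on the left-hand side and on a ring carbon bonded to N3 and C1 on the right-hand side.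

The four reaction energies are electronic energies, computed at B3LYP-D3(BJ)/def2-SVP; one definition serves both members: right-hand side less left-hand side, taken between the separate, relaxed molecules of the two sides; lower means more negative or less positive, and a lower member is named only where the two differ by more than 1.0 kcal/mol; reactants and products keep their gas-phase structures, and the solvent model is applied to these in a single-point calculation.

The tert-butyl member's reaction energy in the gas phase amounts to -32.1 kcal/mol, the dimethoxymethyl member's to -37.0 kcal/mol: a difference of 4.9 kcal/mol, and the dimethoxymethyl member lies lower.

In a conductor-like polarizable continuum model of acetonitrile the tert-butyl member shows a reaction energy of -33.1 kcal/mol, the dimethoxymethyl member one of -36.9 kcal/mol, so that the dimethoxymethyl member lies 3.8 kcal/mol lower.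

The difference, the dimethoxymethyl member's reaction energy less the tert-butyl member's, is what a formal exchange would cost or give: the dimethoxymethyl member's reaction forwards together with the tert-butyl member's backwards.

Putting the conductor-like model of acetonitrile in place of the gas phase shifts the tert-butyl member's reaction energy by -1.0 kcal/mol and the dimethoxymethyl member's by +0.1 kcal/mol; that takes the difference from -4.9 kcal/mol to -3.8 kcal/mol: a change of 1.1 kcal/mol.

Within the class (837 counted pairs from 758 reactions), a pair's difference changes by a median of 0.5 kcal/mol, against 1.0 kcal/mol for a reaction energy alone, both as sizes; in eight pairs out of ten the change is 1.3 kcal/mol or less; a lower member is named in the gas phase in 574 pairs; in the conductor-like model of acetonitrile that member stays lower in 505, gives way in 8, and the call is too close in 61; this pair is one of the pairs counted for the class.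

Looking ahead to the next pair of this class, take the difference as it stands in the gas phase and use that value in the conductor-like model of acetonitrile: eight pairs out of ten stay within 1.3 kcal/mol; the ranking is kept in 505 of 574 ranked pairs; for a single reaction energy the median shift is 1.0 kcal/mol: at least twice a difference's 0.5 kcal/mol; the 1.3 kcal/mol reflects how the differences scatter, not how accurate the continuum model is.

This pair: a change of 1.1 kcal/mol in the difference, within the 1.3 kcal/mol that covers eight pairs in ten; and the dimethoxymethyl member keeps the lower reaction energy from the gas phase to the conductor-like model of acetonitrile.

How often such an estimate holds was counted on some computed cases of the class; for further cases it may hold less often.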